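Picture the forecaster looking at `N[c:7]1o[cH:9][c:6](O)[c:2]1O` beside `N[C@:7]12O[C@H:9]1[C:6](O)=[C:2]2O`. To the forecaster the step was a valence isomerization of a five-membered oxygen ring into a bicyclic counterpart. You can read the outline off the drawings yourself. C7 and C9 are the two carbons on either side of the ring oxygen, and C7-C9 forms. The new bond closes a three-membered ring with the oxygen and, on its other side, a four-membered ring through C2 and C6. C7 carries the amino group, while C2 and C6 each carry a hydroxyl group.

How did the reasoning run from there? The forecaster reasoned that the delocalization of the five-membered ring would be given up in exchange for two small fused rings. It reasoned that the step should therefore cost a great deal of energy. The forecaster thought the amino and hydroxyl groups would help the starting ring somewhat more than the bicyclic product. A very high barrier was expected on these grounds. The forecaster argued that a step so costly should have a late transition state, close to the product. The C7-C9 separation was accordingly expected to have contracted a long way toward its final single-bond value at the saddle point.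

Now to what the calculation gives, geometry first. At the saddle point you find a C7-C9 distance of 1.87 Å at the transition state, and the end of the journey shows a C7-C9 distance of 1.47 Å at the product end of the path. The reacting atoms C7 and C9 form a ring of three atoms there with the bridging oxygen, and the path runs in one stage.

How far has the bonding gone? A word on definitions: bond orders are Wiberg bond orders in the IAO basis and charges are IAO charges, at B3LYP-D3(BJ)/def2-SVP. The calculation gives C7-C9 with a bond order of 0.40 at the transition state, and C7-C9 has made 37% of its change in bond order. Around the carbon framework it gives C7-C2 with a bond order of 0.94, C2-C6 with a bond order of 1.54 and C6-C9 with a bond order of 1.08.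

What about the charges on the two carbons that join? The starting ring has C7 with a charge of 0.25 e at the reactant end of the path and C9 with a charge of -0.08 e. The saddle point has C7 with a charge of 0.40 e at the transition state and C9 with a charge of -0.21 e.

Now you need energies, and a convention comes with them: energies are given in electronic energy at ωB97M-V/def2-TZVP//B3LYP-D3(BJ)/def2-SVP in the gas phase, unless something else is named, and a barrier is counted from the minimum at the reactant end of the path. The calculation gives a 77.0 kcal/mol barrier in electronic energy above the minimum at the reactant end of the path at ωB97M-V/def2-TZVP//B3LYP-D3(BJ)/def2-SVP in the gas phase. Does the choice of functional matter for this saddle point? According to the calculation, the same saddle point gives a barrier in electronic energy above the minimum at the reactant end of the path in the gas phase of 78.9 kcal/mol at B3LYP-D3(BJ)/def2-SVP, 78.1 kcal/mol at M06-2X/def2-TZVP and 77.0 kcal/mol at ωB97M-V/def2-TZVP. For the whole step it gives a reaction energy of 53.9 kcal/mol in electronic energy between the minima at the two ends of the path at ωB97M-V/def2-TZVP//B3LYP-D3(BJ)/def2-SVP in the gas phase.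

That leaves the guesses, one by one. On the distance: the blind forecast of 1.92 Å for C7-C9 at the transition state came out 0.05 Å too long, which counts as a hit. On the height of the climb: the blind forecast of 72.0 kcal/mol for the barrier in electronic energy above the minimum at the reactant end of the path at ωB97M-V/def2-TZVP//B3LYP-D3(BJ)/def2-SVP in the gas phase came out 5.0 kcal/mol too low. On the place of the saddle point along the path: the blind forecast that the transition state would be late does not hold: this is an early transition state.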